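Which bonds have to change in this step, `CCC(=O)/[C:5](=[CH:7]/[CH:3]=[CH2:8])[CH:1]=[CH2:9]>>CCC(=O)[C:5]1=[CH:1][CH2:9][CH2:8][CH:3]=[CH:7]1`?

One bond has to be made: C8-C9 forms. Three double bonds have to give way: C8-C3 drops to a single bond, C7-C5 drops to a single bond, and C1-C9 drops to a single bond. In exchange, C3-C7 rises to a double bond and C5-C1 rises to a double bond. No bond breaks outright.

The step drawn here, read from left to right, is a 6 pi electrocyclic ring closure.

Now read the reactant along its chain of six carbons, taken in the order C8, C3, C7, C5, C1, C9. Double and single bonds alternate along it: C8 and C3 share a double bond, C3 and C7 a single bond, C7 and C5 a double bond, C5 and C1 a single bond, and C1 and C9 a double bond. The two ends, C8 and C9, are methylene carbons with two hydrogens each. C3, C7 and C1 carry one hydrogen each. C5 carries no hydrogen; its substituent is a propanoyl group, a ketone whose carbonyl carbon is bonded to C5 and to an ethyl group. As drawn, C3 and C1 are cis across the C7-C5 double bond.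

In the product, `CCC(=O)[C:5]1=[CH:1][CH2:9][CH2:8][CH:3]=[CH:7]1`, the new C8-C9 bond closes a six-membered ring. C8 and C9 are now adjacent ring methylene groups, and the ketone sits on C5, a ring carbon double-bonded to C1.

On geometries from B3LYP-D3(BJ)/def2-SVP throughout: electronic energies in the gas phase, with barriers from the reactant at its lowest located minimum. The barrier of this step: 23.8 kcal/mol at B3LYP-D3(BJ)/def2-SVP; 25.8 kcal/mol at ωB97M-V/def2-TZVP; the move, +2.0 kcal/mol. That move has a median of +1.8 kcal/mol in its class (171 steps computed alike) and runs from +1.0 kcal/mol to +3.1 kcal/mol in eight of ten: this step lies inside that span. What to allow for on a next step of this class computed alike: 1.3 kcal/mol around the barrier at B3LYP-D3(BJ)/def2-SVP with the class's median added, as in eight of ten or more of these steps. On this step itself 23.8 kcal/mol with the median added gives 25.6 kcal/mol, 0.2 kcal/mol from the 25.8 kcal/mol at ωB97M-V/def2-TZVP: within that allowance.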